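`[CH2:7]=[N+:2]=[N-:1].C[C:6](C)=[CH:9]C(=O)C(F)(F)F`

Two methyl groups sit on C6 of the alkene, and C9 carries one hydrogen and a carbonyl group whose carbon bears a trifluoromethyl group. The diazo compound has no substituent at all: C7 is a bare methylene end joined to N2, with N1 at the terminus. The reaction as drawn is `[CH2:7]=[N+:2]=[N-:1].C[C:6](C)=[CH:9]C(=O)C(F)(F)F>>C[C:6]1(C)[N:1]=[N:2][CH2:7][C@@H:9]1C(=O)C(F)(F)F`.

The step drawn here, read from left to right, is a 1,3-dipolar cycloaddition of a diazo compound to an alkene.

Two bonds form, C7-C9 and N1-C6, so the methylene end ends up on the carbon that holds the carbonyl group, and the terminal nitrogen N1 on the carbon that holds the two methyl groups. The drawn product has a ring of five atoms: C6, N1, N2, C7 and C9. C9-C6 drops to a single bond, and so does C7-N2. N1 and N2 are joined by a double bond in the product, and the formal charges that the two nitrogens carry in the diazo compound are gone. C6 keeps both methyl groups and becomes a quaternary centre, while C9 is a stereocentre as drawn.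

In the calculation, one saddle point joins these two sides; it was located at B3LYP-D3(BJ)/def2-SVP in gas phase, together with the minima on both sides. There the reacting atoms form a ring of five atoms, and the carbonyl group on C9 is s-cis: its oxygen lies on the same side of its bond to C9 as the double bond C9-C6. Every other level named below is a single point on those same structures, with no new optimisation.

Two questions are open. How high is the barrier at the level of the geometry? How far does that number differ when the energy of the same structures is taken at another level?

Unless the sentence names something else, read every energy as electronic energy at B3LYP-D3(BJ)/def2-SVP in the gas phase and every barrier as measured from the separated molecules.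

The shifts come ahead of the barriers themselves. For a change of basis set alone, the calculation shows that from B3LYP-D3(BJ)/def2-SVP to B3LYP-D3(BJ)/6-31G(d)//B3LYP-D3(BJ)/def2-SVP the barrier, counted from the separated molecules, falls by 1.7 kcal/mol; both barriers are in electronic energy in the gas phase. A second functional comes next, with two basis sets of its own. For the first of these, from B3LYP-D3(BJ)/def2-SVP to M06-2X/6-311+G(d,p)//B3LYP-D3(BJ)/def2-SVP the barrier, counted from the separated molecules, rises by 2.4 kcal/mol; both barriers are in electronic energy in the gas phase. For the second, from B3LYP-D3(BJ)/def2-SVP to M06-2X/6-31G(d)//B3LYP-D3(BJ)/def2-SVP the barrier, counted from the separated molecules, moves by 0.5 kcal/mol: the two values count as about the same; both barriers are in electronic energy in the gas phase. A third functional closes the series, again with two basis sets. For the first, from B3LYP-D3(BJ)/def2-SVP to ωB97X-D/def2-SVP//B3LYP-D3(BJ)/def2-SVP the barrier, counted from the separated molecules, rises by 3.1 kcal/mol; both barriers are in electronic energy in the gas phase. For the second, from B3LYP-D3(BJ)/def2-SVP to ωB97X-D/def2-TZVP//B3LYP-D3(BJ)/def2-SVP the barrier, counted from the separated molecules, rises by 6.6 kcal/mol; both barriers are in electronic energy in the gas phase.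

How high is the barrier itself at each of these levels, the level of the geometry included? In the calculation, one set of structures, the saddle point and the minima on both sides as optimised at B3LYP-D3(BJ)/def2-SVP, gives a barrier in electronic energy above the separated molecules in the gas phase of 10.6 kcal/mol at B3LYP-D3(BJ)/def2-SVP, 8.9 kcal/mol at B3LYP-D3(BJ)/6-31G(d), 13.0 kcal/mol at M06-2X/6-311+G(d,p), 11.1 kcal/mol at M06-2X/6-31G(d), 13.7 kcal/mol at ωB97X-D/def2-SVP and 17.2 kcal/mol at ωB97X-D/def2-TZVP.

Now the reaction energies, taken level by level in the same order. The calculation opens with a -30.6 kcal/mol reaction energy in electronic energy between the separate, relaxed molecules of the two sides at B3LYP-D3(BJ)/def2-SVP in the gas phase. Next comes a -34.4 kcal/mol reaction energy in electronic energy between the separate, relaxed molecules of the two sides at B3LYP-D3(BJ)/6-31G(d)//B3LYP-D3(BJ)/def2-SVP in the gas phase. The second functional brings a -35.7 kcal/mol reaction energy in electronic energy between the separate, relaxed molecules of the two sides at M06-2X/6-311+G(d,p)//B3LYP-D3(BJ)/def2-SVP in the gas phase. Its other basis set brings a -40.4 kcal/mol reaction energy in electronic energy between the separate, relaxed molecules of the two sides at M06-2X/6-31G(d)//B3LYP-D3(BJ)/def2-SVP in the gas phase. The third functional opens with a -37.8 kcal/mol reaction energy in electronic energy between the separate, relaxed molecules of the two sides at ωB97X-D/def2-SVP//B3LYP-D3(BJ)/def2-SVP in the gas phase. The series ends with a -32.9 kcal/mol reaction energy in electronic energy between the separate, relaxed molecules of the two sides at ωB97X-D/def2-TZVP//B3LYP-D3(BJ)/def2-SVP in the gas phase.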